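`[F:9][C:1][F:8].FC(F)(F)[C:6]#[C:5]Oc1ccccc1`

Two bonds have to be made, C1-C6 and C1-C5, in `[F:9][C:1][F:8].FC(F)(F)[C:6]#[C:5]Oc1ccccc1>>FC(F)(F)[C:6]1=[C:5](Oc2ccccc2)[C@@:1]1([F:9])[F:8]`.

The step drawn here, read from left to right, is an addition of a singlet carbene to an alkyne (a cyclopropene forms).

What does the carbene bring to these two bonds? It is difluorocarbene, a neutral molecule of three atoms. Its reacting atom is C1, and the drawing gives C1 two neighbours, F8 and F9. It bears no hydrogen.

What does the other molecule bring? Its reacting atoms are C5 and C6, the two ends of the triple bond of the alkyne. The two ends carry different groups. C5 bears an oxygen atom, and this oxygen links it to a phenyl ring: a phenoxy group. C6 bears a trifluoromethyl group, whose three fluorine atoms are bonded to a carbon of their own. Neither alkyne carbon carries a hydrogen, and no atom on either side of the arrow bears a formal charge.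

Which bond has to be broken? The drawing marks none as broken outright. C6-C5 is triple on the left of the arrow and drops to a double bond on the right.

What is new in the product? A three-membered ring of C1, C5 and C6 has closed. C1 now has four neighbours, F8, F9 and both alkyne carbons, while C5 and C6 each have three: the other two ring atoms and the group each brought.

The two barriers are taken from the separated molecules; one level serves throughout, B3LYP-D3(BJ)/def2-SVP, for geometries and harmonic frequencies too; free energies are for ideal gases at 1 atm each, 298.15 K; in this class two molecules meet at the saddle point.

A free energy of activation holds more than the electronic barrier: the changes in zero-point energy and thermal enthalpy, and the entropy change times minus the temperature.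

In free energy the barrier of this step reads 15.2 kcal/mol, in electronic energy 2.4 kcal/mol: they differ by the correction, +12.8 kcal/mol.

Two molecules become one unit at the saddle point, so free motion turns into vibration: the entropy term alone comes to +12.3 kcal/mol.

94 steps of the class are counted: their median correction is +11.8 kcal/mol, and four of five run from +10.5 kcal/mol to +12.6 kcal/mol; this step's correction lies over that range.

An estimate for a further step of the class: its electronic barrier and 11.8 kcal/mol on top, give or take 1.3 kcal/mol; at least four counted steps in five bear that out.

The rule's answer for this step is 14.2 kcal/mol, the calculated barrier 15.2 kcal/mol; they part by 1.0 kcal/mol: inside the margin; the margin is the greater distance from the median to an end of the range, so a step past the end nearer the median may still fall inside it.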